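The 2-methoxyethyl member is `CO[CH2:2][CH2:3][O:9][CH:8]=[O:7]>>CO[CH:2]=[CH2:3].[O:9]=[CH:8][OH:7]`, and the propyl member is `C[CH2:2][CH2:3][O:9][CH:8]=[O:7]>>C[CH:2]=[CH2:3].[O:9]=[CH:8][OH:7]`. As drawn, from left to right, either reaction is an ester pyrolysis (syn elimination of an acid from a carboxylic or carbonic ester).

The single change between the two structures lies in the group on O9, which is 2-methoxyethyl in the one member and propyl in the other. Each molecule is a formate ester, with C8 as the formyl carbon, O7 as its carbonyl oxygen and O9 as the ester oxygen. O9 is bonded to C3, C3 to C2, and C2 carries H2. In both reactions the H2-O7 bond forms, while the H2-C2 and C3-O9 bonds break; the reacting atoms make a ring of six atoms at the transition state. C2-C3 and O9-C8 each rise to a double bond, and C8-O7 drops to a single bond. The methoxy group of the 2-methoxyethyl member and the methyl group of the propyl member both stand on C2, an atom that loses a bond. The products are methyl vinyl ether from the 2-methoxyethyl member, propene from the propyl member, and formic acid from each.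

No structure is optimised anew in the solvent model: the geometries are the gas-phase ones; the two barriers have the same kind of zero: the reactant at its lowest located minimum; every barrier below is an electronic energy at B3LYP-D3(BJ)/def2-SVP; at 1.0 kcal/mol or less a gap counts as too close to call. In the gas phase one finds a barrier of 51.2 kcal/mol for the 2-methoxyethyl member and of 49.8 kcal/mol for the propyl member: the two lie 1.4 kcal/mol apart, and the propyl member has the lower barrier. For the 2-methoxyethyl member the barrier in a conductor-like polarizable continuum model of acetonitrile is 50.8 kcal/mol, for the propyl member it is 49.2 kcal/mol; the gap is 1.6 kcal/mol, and the lower barrier is the propyl member's. From the gas phase to the conductor-like model of acetonitrile the 2-methoxyethyl member's barrier moves by -0.4 kcal/mol and the propyl member's by -0.6 kcal/mol; the propyl member's barrier less the 2-methoxyethyl member's makes a gap of -1.4 kcal/mol before the change and of -1.6 kcal/mol after, a move of 0.2 kcal/mol. For the 195 pairs counted in this class, which 216 reactions make up, barriers move by 0.6 kcal/mol in the median, gaps by 0.6 kcal/mol, each taken without its sign; in eight of ten pairs the gap moves by 1.4 kcal/mol at most; 136 of the pairs have a gap that is called in the gas phase: in the conductor-like model of acetonitrile the order is kept in 129 of these, turned round in none and too close to call in 7; this pair is one of those counted. With a further pair of the class in view, carry the gap over from the gas phase to the conductor-like model of acetonitrile unchanged and allow 1.4 kcal/mol, which covers eight cases of ten; a barrier by itself moves by 0.6 kcal/mol in the median, no further than a gap (0.6 kcal/mol); the 1.4 kcal/mol comes from the spread of the gaps' moves and says nothing of the error of the continuum model. Worked on this pair: a move of 0.2 kcal/mol, within the allowance of 1.4 kcal/mol; and the order stands: the lower barrier is the propyl member's in the gas phase and in the conductor-like model of acetonitrile.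

How often such an estimate holds was counted on some computed cases of the class; for further cases it may hold less often.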